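The forecaster had the two drawn structures, the list of bonds that change, and the name of the method; it had no energy, no distance and no charge from the calculation. The starting material is `CCC1=C(N)C1`, with labels `CC[C:4]1=[C:5]([NH2:2])[CH2:6]1`. It holds a ring of three carbons, C4, C5 and C6. An ethyl group sits on C4, an amino group on C5, and C6 is a methylene carbon. In the product `[CH2:6]=[C:4]([C-:5]=[NH2+:2])CC` the ring is gone. C6-C5 breaks. C6-C4 rises to a double bond and C5-C4 drops to a single bond. C5 is drawn with a negative formal charge and N2 with a positive one, joined by a double bond.

The forecaster reasoned that everything hangs on the amino group at C5. It reasoned that an empty orbital would develop on C5 as the ring bond stretches, and that the nitrogen lone pair would feed into it increasingly well. On that account the barrier was expected to lie well under that of a ring without such a group. The forecaster thought the ethyl group on C4 would count for little. It reasoned that the opening of the small ring should push the reaction forward, and that the product should be well stabilised by nitrogen. From this the forecaster inferred a reaction close to even in energy, so it expected a transition state midway between the two minima. The forecaster judged that nitrogen's help would already be felt after a moderate stretch, and it guessed the breaking distance accordingly.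

Now to the calculation, geometry before energy. The reacting atoms form a ring of three atoms at the saddle point, and the path runs in one stage. The motion over the top is marked by a single imaginary frequency of 574i cm-1. The ring bond in question starts with C6-C5 measuring 1.49 Å at the reactant end of the path. The optimised saddle point has C6-C5 measuring 2.03 Å at the transition state. On this distance, the forecast of 2.02 Å for C6-C5 came out 0.01 Å too short, which counts as a hit.

How far have the bonds come at that point? A word on the bookkeeping: the bond orders are of Wiberg's kind, in the IAO basis and the charges are IAO charges, at B3LYP-D3(BJ)/def2-SVP. The breaking bond keeps a bond order of 0.60 for C6-C5 at the transition state, and C6-C5 stands at 43% of its change in bond order. Its neighbours show a bond order of 1.40 for C5-N2, a bond order of 1.65 for C5-C4 and a bond order of 1.21 for C6-C4. The blind forecast that the transition state would be central holds: this is a central transition state.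

The charges can be followed on the two carbons that part. C5 carries a charge of 0.09 e on C5 at the reactant end of the path and then a charge of 0.00 e on C5 at the transition state. C6 carries a charge of -0.26 e on C6 at the reactant end of the path and then a charge of -0.36 e on C6 at the transition state.

What remains is the cost. For the convention, energies are given in electronic energy at M06-2X/def2-TZVP//B3LYP-D3(BJ)/def2-SVP in the gas phase, unless something else is named, and a barrier is counted from the minimum at the reactant end of the path. Between starting material and product the calculation finds a reaction energy in electronic energy between the minima at the two ends of the path at M06-2X/def2-TZVP//B3LYP-D3(BJ)/def2-SVP in the gas phase that comes to 6.6 kcal/mol. The climb to the saddle point is a barrier in electronic energy above the minimum at the reactant end of the path at M06-2X/def2-TZVP//B3LYP-D3(BJ)/def2-SVP in the gas phase that comes to 39.1 kcal/mol. As to that height, the blind forecast of 18.0 kcal/mol for the barrier in electronic energy above the minimum at the reactant end of the path at M06-2X/def2-TZVP//B3LYP-D3(BJ)/def2-SVP in the gas phase came out 21.1 kcal/mol too low.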